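`[H]/N=[C:4]1\[CH:6]=N[CH:3]=[C:8]1O`

Four carbon atoms, C3, C6, C4 and C8, make up the ring of reacting atoms at the saddle point of this rearrangement, `[H]/N=[C:4]1\[CH:6]=N[CH:3]=[C:8]1O>>N=[C:4]=[C:8](O)[CH:3]1N=[CH:6]1`. The reactant `[H]/N=[C:4]1\[CH:6]=N[CH:3]=[C:8]1O` is a five-membered ring of four carbons and one nitrogen. C4 carries the exocyclic imine nitrogen, C8 carries the hydroxyl group, and the ring nitrogen stands between C6 and C3. In the product `N=[C:4]=[C:8](O)[CH:3]1[CH:6]=N1` the ring nitrogen, C3 and C6 make up a three-membered ring, and C8, still bearing its hydroxyl group, links that ring to a chain ending in C4 and the imine nitrogen.

Reading the two drawings against each other gives the list of changes. C3-C6 forms, which closes the small ring. C4-C6 breaks, which opens the old ring and releases C4 into the chain. C8-C4 rises to a double bond, and C8-C3 drops to a single bond. The link of the ring nitrogen to C3 and to C6 persists throughout.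

The saddle point and the minima on both sides of it were optimised at B3LYP-D3(BJ)/def2-SVP; the other two levels considered here are single points on those geometries. Two questions are then open for this one case. How high is the barrier? And what does the number become when the level is exchanged? As to convention, barriers are counted from the minimum at the reactant end of the path; unless something else is named they are given in electronic energy, in the gas phase, at B3LYP-D3(BJ)/def2-SVP.

The shifts are taken up ahead of the barriers themselves. For the first of the two other levels, going from B3LYP-D3(BJ)/def2-SVP to M06-2X/def2-TZVP//B3LYP-D3(BJ)/def2-SVP, in electronic energy in the gas phase, lowers the barrier, counted from the minimum at the reactant end of the path, by 1.3 kcal/mol. For the second, going from B3LYP-D3(BJ)/def2-SVP to ωB97M-V/def2-TZVP//B3LYP-D3(BJ)/def2-SVP, in electronic energy in the gas phase, moves the barrier, counted from the minimum at the reactant end of the path, by 0.8 kcal/mol, which counts as about the same.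

The absolute values can then be set out in the same order of levels: on the geometries optimised at B3LYP-D3(BJ)/def2-SVP, the saddle point's and those of the minima on both sides, the barrier in electronic energy above the minimum at the reactant end of the path in the gas phase comes to 83.9 kcal/mol at B3LYP-D3(BJ)/def2-SVP, 82.6 kcal/mol at M06-2X/def2-TZVP and 84.7 kcal/mol at ωB97M-V/def2-TZVP.

What remains is the energy of the product end of the path relative to the reactant end. The geometry's own level yields a reaction energy in electronic energy between the minima at the two ends of the path at B3LYP-D3(BJ)/def2-SVP in the gas phase that comes to 50.0 kcal/mol. The first single-point level has a reaction energy in electronic energy between the minima at the two ends of the path at M06-2X/def2-TZVP//B3LYP-D3(BJ)/def2-SVP in the gas phase that comes to 44.0 kcal/mol. The calculation at the remaining level returns a reaction energy in electronic energy between the minima at the two ends of the path at ωB97M-V/def2-TZVP//B3LYP-D3(BJ)/def2-SVP in the gas phase that comes to 47.1 kcal/mol.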